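Which bonds form and which break? `NC(N)[N:12]=[C:8]=O.C[CH3:10]>>C[CH2:10][C:8](=O)[NH:12]C(N)N` is the first reaction. Two bonds form in it, C10-C8 and N12-H10. One bond breaks, C10-H10. N12-C8, drawn double at the start, drops to a single bond. Take none of that on trust: the labels can be checked atom by atom.

The isocyanate `NC(N)[N:12]=[C:8]=O` has N12 double-bonded to C8, and C8 double-bonded to an oxygen. N12 also hangs on a carbon that bears two amino groups and one hydrogen. Ethane, `C[CH3:10]`, supplies C10 and H10. Follow H10: it ends on N12. Follow C10: it ends on C8, and it keeps its methyl group and its other two hydrogens. Now count the bonds at C8. It starts with two double bonds and ends with a double bond to oxygen, a single bond to N12 and a single bond to C10. N12 starts with a double bond and a single bond, and ends with three single bonds: to C8, to the former H10 and to the carbon with the amino groups. What stands at the end is an amide, `C[CH2:10][C:8](=O)[NH:12]C(N)N`, with an ethyl group on its carbonyl carbon C8. The starting drawing holds no amide group. At the saddle point the reacting atoms C8, C10, H10 and N12 make a ring of four atoms.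

`[CH2:7]=[CH2:2].[H]/N=[C:6](\C(N)=O)[OH:11]>>[H]/N=[C:6](\C(N)=O)[CH2:7][CH2:2][OH:11]` is the second reaction. Two bonds form here too, C7-C6 and C2-O11. One bond breaks, C6-O11. C2-C7, drawn double at the start, drops to a single bond. The same check applies. Ethene, `[CH2:7]=[CH2:2]`, brings its two carbons, C2 and C7, each with two hydrogens. The other starting species, `[H]/N=[C:6](/[OH:11])C(N)=O`, has three groups on C6: a hydroxy group through O11, a double bond to a nitrogen that bears a hydrogen, and a carboxamide group. Follow O11: it keeps its hydrogen and ends on C2. Follow C6: it keeps its double bond to nitrogen and its carboxamide group, and it ends with C7 in the place that O11 held. C2 and C7 each end with four single bonds. The product, `[H]/N=[C:6](/[CH2:7][CH2:2][OH:11])C(N)=O`, carries on C6 a two-carbon chain, C7 and then C2, with the hydroxy group at the end of that chain. At the saddle point the reacting atoms C2, C6, C7 and O11 make a ring of four atoms.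

Laid beside each other, the two drawings share a plan. In each a single bond is taken apart, a double bond gives up one of its two bonds, and the two ends of the broken bond land on the two ends of that double bond. In each a new carbon-carbon bond appears. Neither drawing shows a formal charge, and none of the drawn species holds a ring.

The differences are just as plain on the page. The first reaction breaks a bond between carbon and hydrogen, the second a bond between carbon and oxygen. The double bond that is used up joins nitrogen to carbon in the first reaction and carbon to carbon in the second. The first reaction builds an amide group that was absent at the start, while the second carries its carboxamide group through untouched and moves its hydroxy group to a new carbon. The drawings settle what changes, and the figures have to come from the calculation.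

Side by side, in the first reaction a hydrogen is among the atoms whose bonds form or break, in the second reaction none is; both start from two molecules and end as one; the two are paired because their electronic barriers lie within 5.0 kcal/mol, their heavy atoms within three, they share no molecule and are not of one class.

Hydrogen sits in many places in these drawings: in the first reaction on the two amino groups, on the carbon between them and on both ethane carbons; in the second on the ethene carbons, on the imine nitrogen, on the amide nitrogen and on the hydroxy oxygen.

Each barrier is counted from the separated molecules; all stand at ωB97M-V/def2-TZVP on geometries from B3LYP-D3(BJ)/def2-SVP in the gas phase. Temperature 298.15 K; zero-point and thermal terms from a frequency calculation at B3LYP-D3(BJ)/def2-SVP. For the first reaction, in kcal/mol: 68.7 in electronic energy, 66.2 with zero-point energy, 65.7 as an enthalpy, 76.8 as a free energy (harmonic, 1 atm), 75.1 as a free energy (low modes after Grimme, 1 M). The second reaction's barrier in kcal/mol: electronic energy 66.2; with zero-point energy 66.7; enthalpy 65.8; free energy (harmonic, 1 atm) 77.8; free energy (low modes after Grimme, 1 M) 76.0. Moving the standard state from 1 atm to 1 M lowers both free-energy barriers by 1.9 kcal/mol at 298.15 K (RT ln 24.46): in each reaction two molecules become one saddle point. The low modes' treatment after Grimme moves the first reaction's barrier by about +0.3 and the second's by about 0.0 kcal/mol in the last step, apart from the standard state.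

The first reaction's barrier is the higher by 2.5 kcal/mol in electronic energy; in free energy (low modes after Grimme, 1 M) no more than 1.0 kcal/mol lies between the two. Zero-point energy changes the first reaction's barrier less the second's by -3.0, the step to enthalpy by +0.4, the step to free energy by -0.9 and the last step by +0.1 kcal/mol: -3.4 kcal/mol in all, from +2.5 kcal/mol in electronic energy to -0.9 kcal/mol in free energy (low modes after Grimme, 1 M); a plus raises the first reaction's barrier against the second's. Of the four steps zero-point energy moves the gap most; in 57 of every 100 pairs of this kind (a hydrogen at the changing bonds in one reaction alone; both from two molecules to one) chosen as this one is, computed alike, in which one step leads at all, the same step leads. With zero-point energy the first reaction's barrier changes by -2.5 and the second reaction's by +0.5 kcal/mol: the lower step is the first reaction's.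

In the drawing C10-H10 breaks on the carbon of ethane that ends up bonded to C8, beside the methyl group. Before anything changes the first reaction has eleven bonds to hydrogen as drawn, the second eight. Above 2,500 cm-1 the first reaction has eleven modes in the two separate molecules and ten at the saddle point, the second eight and eight; in both the first count equals the number of bonds to hydrogen atoms; C10-H10, the one bond to hydrogen that breaks in the first reaction, stands beside one such mode that is missing at its saddle point; the second reaction has no bond to hydrogen that breaks and keeps every such mode. The first reaction's zero-point step has -4.7 from the modes above 2,500 cm-1 and +2.2 kcal/mol from all other modes together, the second's -0.5 and +1.0 kcal/mol: the part of the modes above 2,500 cm-1 is the lower in the first reaction. As in 67 of 100 pairs of this kind, the reaction with a hydrogen among the atoms whose bonds form or break has the lower zero-point step; this share is counted over all pairs of the kind, and asks only which zero-point step is the lower. Stretches of bonds to hydrogen make up the modes above 2,500 cm-1; the first reaction's saddle point has one such stretch fewer than the two separate molecules, that of the bond to hydrogen that breaks, and that stretch's zero-point energy comes off the barrier; all other modes together close again 1.2 kcal/mol of the gap of 4.2 kcal/mol that the modes above 2,500 cm-1 put between the two zero-point steps.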